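The forecaster thought of one single event on seeing the drawing. The reaction as drawn is `C[C:7](=O)[C:4]1(C)C[CH:3]1N.O[CH3:5]>>C[C:7](=O)[CH:3](N)C[CH:4](C)[CH2:5]O`. Partner A is `C[C:7](=O)[C:4]1(C)C[CH:3]1N`, which bears C3, C4 and C7, and partner B is `[CH3:5]O`, which bears H5 and C5. Partner A is a three-membered ring: C3 carries the amino group, C4 carries a methyl group and the acetyl group through C7, and the third ring atom is a methylene. Partner B is methanol, C5 is its carbon, and H5 is one of the hydrogens on that carbon. On the drawing, C3-C4, C4-C7 and C5-H5 break, while C3-C7, C4-H5 and C4-C5 form. The ring opens, the acetyl group ends up on C3, and C4 ends up holding the former H5 and the hydroxymethyl group.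

The forecaster pictured the acetyl group migrating from C4 to C3 across the breaking ring bond. It reasoned that C5 would attach to C4 while H5 would be handed to that same carbon. The forecaster expected some driving force from opening the ring and from reaching a stable open-chain product. It argued that the amino group could lend electron density to C3 and that the carbonyl could accept some at C7. The forecaster judged the methanol carbon a poor nucleophile and a poor hydride donor without activation. It reasoned that a shift, a bond to a saturated carbon and a hydrogen transfer would all have to be organised in one transition state. The forecaster concluded that the barrier should stand above anything catalysed. The migrating carbon C7 should stand roughly midway between C3 and C4 at the saddle point. The forecaster expected C5-H5 to be clearly stretched but not yet broken. It reasoned that hydrogen transfer should trail the heavy atoms only slightly. It pictured several bonds each partly made and broken, and it expected the transition state to sit centrally along the path.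

Now to the calculation. For the energies, barriers are counted from the complex of the two partners; unless something else is named they are given in electronic energy, in the gas phase, at M06-2X/def2-TZVP//B3LYP-D3(BJ)/def2-SVP. How high is the climb? In the calculation, on the geometries optimised at B3LYP-D3(BJ)/def2-SVP, the saddle point's and those of the minima on both sides, the barrier in electronic energy above the complex of the two partners in the gas phase comes to 84.4 kcal/mol at B3LYP-D3(BJ)/def2-SVP, 88.7 kcal/mol at ωB97M-V/def2-TZVP and 91.5 kcal/mol at M06-2X/def2-TZVP. The blind forecast of 75.0 kcal/mol for the barrier in electronic energy above the complex of the two partners at M06-2X/def2-TZVP//B3LYP-D3(BJ)/def2-SVP in the gas phase was 16.5 kcal/mol too low. The step as a whole carries a reaction energy of -22.0 kcal/mol in electronic energy between the minima at the two ends of the path at M06-2X/def2-TZVP//B3LYP-D3(BJ)/def2-SVP in the gas phase.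

The price of getting both molecules into shape at the saddle point is the next question. The electronic distortion energy of partner B at B3LYP-D3(BJ)/def2-SVP in the gas phase, 16.3 kcal/mol, is smaller than that of partner A, 93.6 kcal/mol. Against those costs stands an electronic interaction energy of -33.1 kcal/mol between the two distorted partners at the transition state at B3LYP-D3(BJ)/def2-SVP in the gas phase.

Now the geometry, starting with the new bond that carries the acetyl group over. The optimised structures set C3-C7 at 1.53 Å at the product end of the path beside C3-C7 at 1.60 Å at the transition state. The forecast of 2.10 Å for C3-C7 was 0.50 Å too long. Next comes the bond that gives up the hydrogen. Partner B goes from C5-H5 at 1.11 Å at the reactant end of the path to C5-H5 at 1.34 Å at the transition state. The forecast of 1.35 Å for C5-H5 was 0.01 Å too long, which counts as a hit. Two bonds of the ring partner remain. Partner A starts with C3-C4 at 1.59 Å at the reactant end of the path and C4-C7 at 1.48 Å. The saddle point has C3-C4 at 2.25 Å at the transition state and C4-C7 at 1.86 Å. On C4, the incoming atoms show C4-H5 at 1.22 Å and C4-C5 at 2.48 Å.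

Next the electrons: charges are IAO charges and bond orders are Wiberg bond orders in the IAO basis, at B3LYP-D3(BJ)/def2-SVP. Partner A has taken up 0.40 e of charge at the transition state, and partner B has given up 0.40 e of charge at the transition state. For the methanol carbon, the calculation has C5 with a charge of -0.17 e at the reactant end of the path and C5 with a charge of -0.05 e at the transition state.

How far has each bond come? C3-C4 has covered 97% of the way to its product bond order, and C3-C7 has covered 90% of the way to its product bond order. For the hydrogen, C5-H5 has covered 58% of the way to its product bond order, and C4-H5 has covered 56% of the way to its product bond order. Of the remaining pair, C4-C7 has covered 48% of the way to its product bond order, and C4-C5 has covered 28% of the way to its product bond order. On average the several forming and breaking bonds stand at 63% of their change in bond order, with a synchronicity of 0.80 at the transition state. The blind forecast that the transition state would be central does not hold: the saddle point is late.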